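Notes to self on the ring-opening of `C[C@@H:9]1[O:1][CH2:3][C@H:8](C)[O:7]1`. Read the drawing before anything else. The reactant is a five-membered ring made of O1, C3, C8, O7 and C9. C9 sits between the two oxygens and carries a methyl group. C8 carries the other methyl group and is bonded to O7 and to C3. C3 is the ring methylene carbon next to O1, and H3 is one of its hydrogens. The products are `C[CH2:8][CH:3]=[O:1]` and `C[CH:9]=[O:7]`.

Which bonds have to change? C3-H3 breaks and C8-H3 forms, so the hydrogen sits on the neighbouring carbon in the product. O1-C9 breaks and C8-O7 breaks, which cuts the ring into two pieces. C3-O1 rises to a double bond and C9-O7 rises to a double bond. The reacting atoms H3, C3, O1, C9, O7 and C8 make up a ring of six atoms at the transition state.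

What would one say with the structures alone? The forecaster reasoned that three sigma bonds are given up with no charge separation and no strong donor to assist, so the barrier should be high. The forecaster pictured the hydrogen partway between the two carbons. It reasoned that C8 would still be partly bound to O7 and not yet able to bind hydrogen properly, so C8-H3 should be the longer of the two contacts. The forecaster concluded that C3-H3 would therefore be further along than C8-H3 in bond order.

Bond orders (Wiberg, IAO basis) and IAO charges are ours, at B3LYP-D3(BJ)/def2-SVP on the geometries of the data set of Grambow, Pattanaik and Green, as is any energy named at that level. The saddle point and the energies at B97-D3/def2-mSVP are that set's own: electronic energies with zero-point energy in the gas phase, each side as the set optimised it, the molecules of a side together as one complex. The set checked that the motion of the imaginary mode fits the bonds that change, and it reports no path followed down from the saddle point.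

Where does the hydrogen sit at the saddle point? The calculation finds that C3-H3 at the transition state, 1.25 Å, is shorter than C8-H3, 1.57 Å. On the forming contact: the blind forecast of 1.45 Å for C8-H3 at the transition state came out 0.12 Å too short, which counts as a hit. On the breaking one: the forecast of 1.35 Å for C3-H3 came out 0.10 Å too long, which counts as a hit. On how far each has come: C8-H3 has made 31% of its change in bond order, and C3-H3 has made 39% of its change in bond order. On these two bonds against each other: the blind forecast that C3-H3 would be further along than C8-H3 at the transition state has the numbers leaning in its favour: they put C3-H3 ahead, though not by enough on every measure for a firm call.

Now the two ring bonds to oxygen. The calculation finds that C8-O7 at the transition state, 2.14 Å, is longer than O1-C9, 2.10 Å. For reference, the calculation has O1-C9 at 1.44 Å in the reactant and C8-O7 at 1.44 Å. In shares of change, O1-C9 has made 70% of its change in bond order at the transition state, and C8-O7 has made 76% of its change in bond order. Setting ring cleavage against the hydrogen shift: C8-O7 is further along than C3-H3 at the transition state, and O1-C9 is further along than C3-H3 at the transition state. The new carbonyl bonds show a bond order of 1.32 for C3-O1 at the transition state and a bond order of 1.59 for C9-O7. As an overall placement, the saddle point is central, and the calculation gives a synchronicity of 0.77 at the transition state.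

How high is the climb? The calculation gives a barrier above the reactant that comes to 52.5 kcal/mol. On that height: the blind forecast of 68.0 kcal/mol for the barrier came out 15.5 kcal/mol too high. For the two sides against each other the calculation gives a reaction energy that comes to -2.7 kcal/mol. For the way back it gives a reverse barrier of 55.2 kcal/mol above the products' complex.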